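Notes to self on this one: `Fc1cccc([C:7]#[N+:8][O-:5])c1.C[C:3](C)=[CH2:9]>>C[C:3]1(C)[O:5][N:8]=[C:7](c2cccc(F)c2)[CH2:9]1`.

Two bonds have to be made: C7-C9 forms and O5-C3 forms. Nothing breaks outright on the drawing. C7-N8 drops to a double bond, and C9-C3 drops to a single bond.

Now the partners, one at a time. The left-hand molecule is a nitrile oxide. C7 is triply bonded to N8, N8 bears a formal positive charge, and O5, the terminal atom, bears a formal negative charge. C7 also carries a benzene ring, with a fluorine meta to the ring carbon bonded to C7. That ring and its fluorine carry no labels, and none of their bonds is on the list of changes. The other partner is isobutene. C3 and C9 are joined by the double bond, C9 is the methylene end with two hydrogens, and C3 carries two methyl groups and no hydrogen.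

The chain C7, N8, O5 spans three atoms, and its two ends add across the C9-C3 double bond. Which end goes where? Read the product: C7 is bonded to C9 and O5 is bonded to C3, so the oxygen sits on the carbon with the two methyl groups, and the methylene carbon sits between C3 and C7. The product's ring closes through O5, N8, C7, C9 and C3, with O5 still on N8. The formal charges on N8 and O5 are gone as drawn. N8 is doubly bonded to C7, and C7 keeps its benzene ring. C3 ends up with four single bonds, to O5, to C9 and to its two methyl carbons. At the saddle point the reacting atoms form a ring of five atoms: C7, N8, O5, C3 and C9.

No structure was relaxed in a solvent: each number there rests on single points at the gas-phase geometries and is set against the gas phase; energies are electronic, at B3LYP-D3(BJ)/def2-SVP, the barrier counted from the complex of the two partners; 0.5 kcal/mol or less counts as about the same.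

The calculation gives a barrier of 14.7 kcal/mol in the gas phase for this step.

The conductor-like model raises the barrier by 0.2 kcal/mol in acetonitrile and raises it by 0.1 kcal/mol in toluene: both count as about the same as in the gas phase.

SMD raises the barrier by 0.1 kcal/mol in acetonitrile and raises it by 0.4 kcal/mol in toluene: both count as about the same as in the gas phase.

For each solvent the two continuum models, the conductor-like one and SMD, give barriers within 0.5 kcal/mol of each other.

The charges are IAO charges.

The labelled atoms are C7, N8 and O5 of the nitrile oxide unit and C3 and C9 of the alkene as drawn, and at them C7-C9 and O5-C3 form, C7-N8 drops to a double bond and C9-C3 drops to a single bond.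

The labelled atoms bear about as much charge, whatever its sign, at the transition state as at the reactant end of the path.

Take 100 steps computed alike whose labelled atoms bear about as much charge, signs aside, at the transition state: acetonitrile in the conductor-like model lowers the barrier in 51 of them, leaves it about the same in 33 and raises it in 16; this step is among the 33 with about the same barrier; in SMD acetonitrile leaves this step's barrier about the same.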